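The cyclopentyl member: `[CH:7]#[CH:9].C1CCC([S:3][OH:2])C1>>C1CCC([S@@:3]([CH:9]=[CH2:7])=[O:2])C1`. The cyclobutyl member: `[CH:7]#[CH:9].C1CC([S:3][OH:2])C1>>C1CC([S@:3]([CH:9]=[CH2:7])=[O:2])C1`.

Taken from left to right as drawn, the one reaction is a syn addition of a sulfenic acid to an alkyne over five centres, giving the vinyl sulfoxide and so is the other.

Both members have the same alkyne on the left-hand side, its carbons C7 and C9 joined by a triple bond. Beside it on that side stands a sulfenic acid, with H2 on O2 and O2 on S3. The right-hand side of each holds one molecule, the vinyl sulfoxide. It has two bonds that the left-hand side lacks: C7-H2 and C9-S3. O2-H2 is gone. C7-C9 is a double bond on the right-hand side, and the link between sulfur and oxygen, single on the left-hand side, is drawn double there. The one group that is changed is the ring on S3: five carbons in the cyclopentyl member, four in the cyclobutyl member. On both sides of each reaction a ring carbon is bonded directly to S3, so the ring sits on an atom whose bonds change.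

Which member has the lower, that is the more negative, reaction energy is said only for differences above 1.0 kcal/mol; the four reaction energies are computed at B3LYP-D3(BJ)/def2-SVP for the gas phase; one definition serves both members: right-hand side less left-hand side, taken between the separate, relaxed molecules of the two sides; the structures of reactants and products were optimised once, at B3LYP-D3(BJ)/def2-SVP, and their harmonic frequencies come from that level too; each free energy is that of ideal gases at 1 atm and 298.15 K; where two molecules become one, the free motion of two is traded for vibration in one, and the entropy so lost puts the reaction energy in free energy above the electronic one.

In electronic energy the cyclopentyl member shows a reaction energy of -30.7 kcal/mol, the cyclobutyl member one of -29.4 kcal/mol; the difference comes to 1.3 kcal/mol, and the lower value belongs to the cyclopentyl member.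

In free energy, -17.2 kcal/mol is computed as the reaction energy of the cyclopentyl member, -16.2 kcal/mol as that of the cyclobutyl member: a difference of 1.0 kcal/mol, too close to call.

The difference, the cyclobutyl member's reaction energy less the cyclopentyl member's, is itself a reaction energy: that of a formal exchange, the cyclobutyl member's reaction run forwards and the cyclopentyl member's run backwards.

The shifts from electronic energy to free energy are +13.5 kcal/mol (the cyclopentyl member) and +13.2 kcal/mol (the cyclobutyl member); the difference was +1.3 kcal/mol and becomes +1.0 kcal/mol: a change of 0.3 kcal/mol.

From 172 reactions of this class 217 pairs were formed and counted: the median sizes are 14.9 kcal/mol for the shift of a reaction energy and 0.4 kcal/mol for the change of a difference; in eight pairs out of ten the change stays at 0.8 kcal/mol or less; ranking is possible in electronic energy for 144 pairs: in free energy the ranking comes out the same in 135, opposite in none, too close to call in 9; this pair is part of that count.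

If the pair is a new one of this class, no correction is applied: the difference in electronic energy is taken over in free energy, and eight times out of ten that misses by 0.8 kcal/mol or less; the lower member stays the lower in 135 of 144 pairs that can be ranked; the 0.4 kcal/mol of a difference compares with 14.9 kcal/mol for a reaction energy on its own: at least double; the counts compare one setting with the other and give no verdict on the harmonic treatment.

The rule, applied to this pair, misses by 0.3 kcal/mol, within the 0.8 kcal/mol allowed; in electronic energy the lower reaction energy belongs to the cyclopentyl member; in free energy the call is too close.

How often such an estimate holds was counted on some computed cases of the class; for further cases it may hold less often.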